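How high is the barrier of the step `[CH2:3]=[CH2:8].C/[CH:2]=[N:9]/[OH:1]>>C[C:2]#[N:9].[CH3:3][CH2:8][OH:1]`, how long are the changing bonds at its transition state, and where on the path does that transition state stand?

The forecaster pictured a group transfer of pericyclic type through a cyclic arrangement. The carbon-bound hydrogen and the hydroxyl group would pass across the two ends of the ethylene double bond in that one motion. The forecaster reasoned that the cost of stretching two sigma bonds at once would set the barrier. It thought that twisting the reactant into the cyclic geometry would add to that cost. The forecaster argued that an unactivated alkene would offer no polarizing substituent to lower it. It judged a transfer to a plain alkene to be difficult and reasoned its way to a figure for the barrier above the complex. Hydrogen transfer was expected to be the more facile component at the transition state. The forecaster reasoned that H2-C2 should already be stretched while the heavier oxygen should still stand away from C8. The forecaster concluded that the advanced hydrogen motion and the lagging oxygen motion should weigh out to a central transition state.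

Partner A is `C/[CH:2]=[N:9]/[OH:1]`, which bears O1, C2, H2 and N9, and partner B is `[CH2:3]=[CH2:8]`, which bears C3 and C8. As drawn, C3-H2 and C8-O1 form, H2-C2 and O1-N9 break, C8-C3 drops to a single bond, and C2-N9 is drawn double among the reactants and triple among the products. Read off the structures, the six atoms O1, N9, C2, H2, C3 and C8 make up the ring of the transfer.

The energy comes next. The level is ωB97M-V/def2-TZVP//B3LYP-D3(BJ)/def2-SVP in the gas phase and the energies are given in electronic energy, unless something else is named; a barrier is counted from the complex of the two partners. What does reaching the saddle point cost each partner? The 52.2 kcal/mol of electronic energy to distort partner A, the 10.3 kcal/mol of electronic energy to distort partner B and the electronic interaction energy of 3.9 kcal/mol between them add up to the barrier of 66.4 kcal/mol in electronic energy above the separated molecules at B3LYP-D3(BJ)/def2-SVP in the gas phase. The height asked for is a barrier of 79.6 kcal/mol in electronic energy above the complex of the two partners at ωB97M-V/def2-TZVP//B3LYP-D3(BJ)/def2-SVP in the gas phase. The blind forecast of 45.0 kcal/mol for the barrier in electronic energy above the complex of the two partners at ωB97M-V/def2-TZVP//B3LYP-D3(BJ)/def2-SVP in the gas phase lies 34.6 kcal/mol under the calculated value. The full path carries a reaction energy of -48.4 kcal/mol in electronic energy between the minima at the two ends of the path at ωB97M-V/def2-TZVP//B3LYP-D3(BJ)/def2-SVP in the gas phase.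

Now the geometry of the saddle point. The optimised structure has a single imaginary frequency of 1323i cm-1. C3-H2 makes up 56% of the stretching of the four forming and breaking bonds in the imaginary mode, and H2-C2 makes up 38% of the stretching of the four forming and breaking bonds in the imaginary mode. C8-O1 makes up 4% of the stretching of the four forming and breaking bonds in the imaginary mode, and O1-N9 makes up 2% of the stretching of the four forming and breaking bonds in the imaginary mode.

The new carbon-oxygen bond appears with C8-O1 measuring 1.96 Å at the transition state, set beside C8-O1 measuring 1.40 Å at the product end of the path. The blind forecast of 2.00 Å for C8-O1 at the transition state is 0.04 Å longer than the calculated value and counts as a hit. The bond that the hydrogen leaves shows H2-C2 measuring 1.10 Å at the reactant end of the path and H2-C2 measuring 1.25 Å at the transition state. The forecast of 1.35 Å for H2-C2 is 0.10 Å longer than the calculated value and counts as a hit. The two other changing bonds appear as C3-H2 measuring 1.53 Å and O1-N9 measuring 1.97 Å. Their end points are C3-H2 measuring 1.10 Å at the product end of the path and O1-N9 measuring 1.39 Å at the reactant end of the path.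

What of the electrons? The bond orders are of Wiberg's kind, in the IAO basis and the charges are IAO charges, at B3LYP-D3(BJ)/def2-SVP. Of the frontier orbitals, the gap from the HOMO of partner B to the LUMO of partner A at B3LYP-D3(BJ)/def2-SVP, 7.6 eV, is larger than the gap from the HOMO of partner A to the LUMO of partner B at B3LYP-D3(BJ)/def2-SVP, 7.0 eV. Charge moves between the partners as well. Partner B has given up 0.05 e of charge at the transition state, and partner A has taken up 0.05 e of charge at the transition state. On the atoms of the new carbon-oxygen link, the calculation has O1 with a charge of -0.42 e at the reactant end of the path and O1 with a charge of -0.53 e at the transition state. Its partner atom carries C8 with a charge of -0.28 e at the reactant end of the path and C8 with a charge of -0.08 e at the transition state.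

How far have the bonds come at the saddle point? The two bonds that change order stand at a C2-N9 bond order of 2.18 and a C8-C3 bond order of 1.41. C8-O1 stands at 47% of its change in bond order, and O1-N9 stands at 52% of its change in bond order. C3-H2 stands at 32% of its change in bond order, and H2-C2 stands at 38% of its change in bond order. By this measure the oxygen transfer is ahead, so the forecast that the hydrogen would lead and the oxygen lag does not hold. The four forming and breaking bonds have made 42% of their change in bond order on average, with a synchronicity of 0.89 at the transition state. The blind forecast that the transition state would be central holds: the saddle point is central.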